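Which bonds have to be made and broken between the labelled atoms of `C[C:9](=O)[O:5][C@H:2](C)[O:3]O>>C[CH:2]=[O:5].C[C:9](=O)[O:3]O`? Sorted by what happens to the bonds, this step stands with steps that start from one molecule, from two public data sets, recomputed at one level, in which likewise a carbon-oxygen bond forms, two carbon-oxygen bonds break and a carbon-oxygen single bond becomes a double bond. In the steps of one class the same bonds change and the same ones share an atom; the members have at most 10 non-hydrogen atoms.

C9-O3 has to form, C9-O5 and C2-O3 have to break, and C2-O5 rises to a double bond. The one starting molecule is an ester of acetic acid. C9 is its carbonyl carbon: it bears a methyl group and a doubly bonded oxygen, and its single bond runs to O5. O5 links C9 to C2, a stereocentre that bears one hydrogen and a methyl group as well as O5 and O3. O3 is the inner oxygen of a hydroperoxy group, so C2 carries two oxygens, that of the ester and that of the peroxide. At the saddle point C9, O3, C2 and O5 form a ring of four atoms. Two molecules result: acetaldehyde, whose C2 now bears a double bond to O5 and no second oxygen, and peroxyacetic acid, whose C9 now bears a single bond to O3, the hydroperoxy group now standing on the acetyl carbon.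

In this class one molecule passes through the saddle point; its barriers here are measured from the minimum at the reactant end of the path, at B3LYP-D3(BJ)/def2-SVP, gas phase, on that level's own geometries and harmonic frequencies. A barrier with zero-point energy is the electronic barrier plus the change in the energy that vibrations retain at absolute zero. In electronic energy the barrier is 50.9 kcal/mol, with zero-point energy 48.4 kcal/mol: this step's correction comes to -2.5 kcal/mol. Counted over 110 of the class's steps, the correction has a median of -2.7 kcal/mol; the middle four fifths reach from -3.4 kcal/mol to -1.6 kcal/mol; the step told here lies inside that range. With only the electronic barrier of a further step in hand: take off 2.7 kcal/mol, keep 1.1 kcal/mol as margin; at least four of five counted steps lay inside. For this step the median correction gives 48.2 kcal/mol, the computed barrier 48.4 kcal/mol: a gap of 0.2 kcal/mol, inside the margin.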